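In `CC[C:2]([CH:7]=[CH2:4])=[CH2:8].CC(=O)OC[CH:5]=[O:6]>>CC[C:2]1=[CH:7][CH2:4][C@H:5](COC(C)=O)[O:6][CH2:8]1`, an ethyl group sits on C2, which is doubly bonded to the methylene end C8 and joined to C7, and C7 is doubly bonded to the methylene end C4. In the aldehyde, C5 carries an acetoxymethyl group and is doubly bonded to O6. The step drawn here, read from left to right, is a hetero-Diels-Alder reaction of a diene with a heterodienophile. C4-C5 and C8-O6 are new bonds and close a ring of six atoms that contains O6. C5-O6 drops to a single bond, C4-C7 drops to a single bond, C2-C8 drops to a single bond, and C7-C2 rises to a double bond. The transition state is exo, with acetoxymethyl as the reference group.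

The forecaster reasoned that a carbon-oxygen pi bond would be a poor partner for a diene. The forecaster judged that the ester group would activate C5 only modestly, since it would lack conjugation with the carbonyl. From the structures one would expect a sluggish addition. The forecaster reasoned that less energy should be released than in an all-carbon case, since a strong carbonyl pi bond would be given up for an ordinary ether linkage.

The setting, unless another is named: electronic energy, ωB97M-V/def2-TZVP//B3LYP-D3(BJ)/def2-SVP, the gas phase, with a barrier measured from the separated molecules. The calculation finds a barrier that comes to 25.6 kcal/mol in electronic energy above the separated molecules at ωB97M-V/def2-TZVP//B3LYP-D3(BJ)/def2-SVP in the gas phase. On the height of this climb, the blind forecast of 27.0 kcal/mol for the barrier in electronic energy above the separated molecules at ωB97M-V/def2-TZVP//B3LYP-D3(BJ)/def2-SVP in the gas phase proved 1.4 kcal/mol too high, which counts as a hit. Zero-point energy brings a barrier that comes to 28.0 kcal/mol in electronic energy with zero-point energy above the separated molecules at ωB97M-V/def2-TZVP//B3LYP-D3(BJ)/def2-SVP in the gas phase. Enthalpy gives a barrier that comes to 27.0 kcal/mol in enthalpy above the separated molecules at ωB97M-V/def2-TZVP//B3LYP-D3(BJ)/def2-SVP in the gas phase.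

The free energy of activation is the free-energy difference between the saddle point and the starting molecules, the quantity that fixes the rate constant of the step. The harmonic treatment gives a barrier that comes to 41.7 kcal/mol in free energy (harmonic, 1 atm) above the separated molecules at ωB97M-V/def2-TZVP//B3LYP-D3(BJ)/def2-SVP in the gas phase. Treating the low modes after Grimme gives a barrier that comes to 42.3 kcal/mol in free energy (low modes after Grimme, 1 atm) above the separated molecules at ωB97M-V/def2-TZVP//B3LYP-D3(BJ)/def2-SVP in the gas phase. A change of standard state brings a barrier that comes to 39.8 kcal/mol in free energy (harmonic, 1 M) above the separated molecules at ωB97M-V/def2-TZVP//B3LYP-D3(BJ)/def2-SVP in the gas phase. With the low modes after Grimme at that standard state, the figure is a barrier that comes to 40.4 kcal/mol in free energy (low modes after Grimme, 1 M) above the separated molecules at ωB97M-V/def2-TZVP//B3LYP-D3(BJ)/def2-SVP in the gas phase.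

The reactant end of the path is a minimum of its own, the complex of the two partners, and the count can start there. That zero gives a barrier that comes to 28.1 kcal/mol in electronic energy above the complex of the two partners at ωB97M-V/def2-TZVP//B3LYP-D3(BJ)/def2-SVP in the gas phase. In free energy, the same zero gives a barrier that comes to 31.7 kcal/mol in free energy (low modes after Grimme, 1 atm) above the complex of the two partners at ωB97M-V/def2-TZVP//B3LYP-D3(BJ)/def2-SVP in the gas phase. Counted from the complex of the two partners the barrier in electronic energy at B3LYP-D3(BJ)/def2-SVP in the gas phase is 5.3 kcal/mol higher than counted from the separated molecules. One caution: in a basis of this size each partner borrows the other's basis functions once the two are close, which lowers the complex and the transition state by a few kcal/mol against the separated molecules (basis-set superposition).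

The path ends with a -26.0 kcal/mol reaction energy in electronic energy between the minima at the two ends of the path at ωB97M-V/def2-TZVP//B3LYP-D3(BJ)/def2-SVP in the gas phase. The geometry method has a -24.5 kcal/mol reaction energy in electronic energy between the minima at the two ends of the path at B3LYP-D3(BJ)/def2-SVP in the gas phase. The relaxed molecules show a -28.6 kcal/mol reaction energy in electronic energy between the separate, relaxed molecules of the two sides at ωB97M-V/def2-TZVP//B3LYP-D3(BJ)/def2-SVP in the gas phase. The blind forecast of -19.0 kcal/mol for the reaction energy in electronic energy between the separate, relaxed molecules of the two sides at ωB97M-V/def2-TZVP//B3LYP-D3(BJ)/def2-SVP in the gas phase proved 9.6 kcal/mol too high.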